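I start with the drawing, because everything I need to begin with is in it: `C[C:6]#[N+:1][C-:3](Cl)[CH:2]=[CH2:9]>>C[C:6]1=[N:1][C:3](Cl)=[CH:2][CH2:9]1`. C6 carries a methyl group and ends a carbon-nitrogen triple bond. N1 bears the positive formal charge. C3, next to N1, bears the negative formal charge and a chlorine atom. C2 stands on C3 with one hydrogen, and C9 is the methylene end of the vinyl group. That methylene end has to reach C6. C6-C9 is the one bond drawn as forming. C3-C2 rises to a double bond. C2-C9 drops to a single bond. The carbon-nitrogen triple bond is drawn double on the right. No atom leaves, so the product is one ring of five atoms.

The step drawn here, read from left to right, is a 1,5-electrocyclisation of a C-vinyl nitrile ylide.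

I have two questions. How high is the barrier to this ring closure? How far does that number differ from level to level? The geometries come from B3LYP-D3(BJ)/def2-SVP: the saddle point and the minima on both sides were optimised there, and every other level is a single point on them. Unless something else is named, an energy here is an electronic energy at B3LYP-D3(BJ)/def2-SVP in the gas phase, and a barrier is counted from the reactant at its lowest located minimum.

I begin with the geometry's own level. The ring closure faces a 13.5 kcal/mol barrier in electronic energy above the reactant at its lowest located minimum at B3LYP-D3(BJ)/def2-SVP in the gas phase. I change the basis set next, and the ring closure meets a 12.1 kcal/mol barrier in electronic energy above the reactant at its lowest located minimum at B3LYP-D3(BJ)/6-31G(d)//B3LYP-D3(BJ)/def2-SVP in the gas phase. Now I take another functional with the original basis set, and the saddle point carries a 12.6 kcal/mol barrier in electronic energy above the reactant at its lowest located minimum at PBE0-D3(BJ)/def2-SVP//B3LYP-D3(BJ)/def2-SVP in the gas phase. Last comes a third functional with a third basis set, and the step shows a 9.9 kcal/mol barrier in electronic energy above the reactant at its lowest located minimum at ωB97M-V/def2-TZVP//B3LYP-D3(BJ)/def2-SVP in the gas phase.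

What about the whole step, from the open chain to the ring? The calculation has a reaction energy of -41.9 kcal/mol in electronic energy between the separate, relaxed molecules of the two sides at B3LYP-D3(BJ)/def2-SVP in the gas phase. Next in the same order stands a reaction energy of -44.9 kcal/mol in electronic energy between the separate, relaxed molecules of the two sides at B3LYP-D3(BJ)/6-31G(d)//B3LYP-D3(BJ)/def2-SVP in the gas phase. Then comes a reaction energy of -49.0 kcal/mol in electronic energy between the separate, relaxed molecules of the two sides at PBE0-D3(BJ)/def2-SVP//B3LYP-D3(BJ)/def2-SVP in the gas phase. The final single point brings a reaction energy of -52.0 kcal/mol in electronic energy between the separate, relaxed molecules of the two sides at ωB97M-V/def2-TZVP//B3LYP-D3(BJ)/def2-SVP in the gas phase.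

Now I set each single-point barrier against the geometry's own level, keeping the same order. In electronic energy in the gas phase, the change from B3LYP-D3(BJ)/def2-SVP to B3LYP-D3(BJ)/6-31G(d)//B3LYP-D3(BJ)/def2-SVP lowers the barrier, counted from the reactant at its lowest located minimum, by 1.4 kcal/mol. Next, in electronic energy in the gas phase, the change from B3LYP-D3(BJ)/def2-SVP to PBE0-D3(BJ)/def2-SVP//B3LYP-D3(BJ)/def2-SVP moves the barrier, counted from the reactant at its lowest located minimum, by 0.9 kcal/mol, which counts as about the same. Finally, in electronic energy in the gas phase, the change from B3LYP-D3(BJ)/def2-SVP to ωB97M-V/def2-TZVP//B3LYP-D3(BJ)/def2-SVP lowers the barrier, counted from the reactant at its lowest located minimum, by 3.6 kcal/mol.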